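`C/[N+:3]([O-:2])=[CH:5]/C#N.C/[CH:4]=[N:7]/c1ccccc1`

At the transition state the reacting atoms form a ring of five atoms, O2, N3, C5, N7 and C4, in the reaction `C/[N+:3]([O-:2])=[CH:5]/C#N.C/[CH:4]=[N:7]/c1ccccc1>>C[N:3]1[O:2][C@H:4](C)[N:7](c2ccccc2)[C@H:5]1C#N`.

The step drawn here, read from left to right, is a 1,3-dipolar cycloaddition of a nitrone to an imine.

The nitrone brings O2, N3 and C5. Its N3 carries a methyl group and C5 carries the cyano group. The imine brings C4, which bears a methyl group, and N7, which bears a phenyl ring. Two bonds form: C5-N7 closes between the nitrone's carbon and the imine's nitrogen, and O2-C4 closes between the nitrone's oxygen and the imine's carbon. C5-N3 drops to a single bond, and so does N7-C4. The charges drawn on N3 and O2 are gone from the product. The saddle point has the endo shape.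

The saddle point and the minima on both sides were optimised at B3LYP-D3(BJ)/def2-SVP in the gas phase. Every other level below is a single point on those structures. What does each of these levels do to the barrier? How high is the barrier at each? And what is the reaction energy at each?

Energies are given in electronic energy at B3LYP-D3(BJ)/def2-SVP in the gas phase and a barrier is counted from the separated molecules, unless something else is named.

Take the basis set alone first: with B3LYP-D3(BJ)/def2-SVP as the reference, B3LYP-D3(BJ)/def2-TZVP//B3LYP-D3(BJ)/def2-SVP gives a barrier, counted from the separated molecules, that is 5.3 kcal/mol higher, in electronic energy in the gas phase. A pair of levels with another functional comes next. For the first of the pair, with B3LYP-D3(BJ)/def2-SVP as the reference, M06-2X/6-311+G(d,p)//B3LYP-D3(BJ)/def2-SVP gives a barrier, counted from the separated molecules, that is 2.8 kcal/mol higher, in electronic energy in the gas phase. For the second, which keeps that functional and changes the basis set, with B3LYP-D3(BJ)/def2-SVP as the reference, M06-2X/def2-TZVP//B3LYP-D3(BJ)/def2-SVP gives a barrier, counted from the separated molecules, that is 4.7 kcal/mol higher, in electronic energy in the gas phase. Two other functionals remain. With the first of them, with B3LYP-D3(BJ)/def2-SVP as the reference, PBE0-D3(BJ)/def2-TZVP//B3LYP-D3(BJ)/def2-SVP gives a barrier, counted from the separated molecules, that is 3.3 kcal/mol higher, in electronic energy in the gas phase. With the second, with B3LYP-D3(BJ)/def2-SVP as the reference, ωB97M-V/def2-TZVP//B3LYP-D3(BJ)/def2-SVP gives a barrier, counted from the separated molecules, that is 4.0 kcal/mol higher, in electronic energy in the gas phase.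

The barriers themselves come in the same order of levels. In the calculation, keeping the structures of the saddle point and of the minima on both sides as B3LYP-D3(BJ)/def2-SVP gave them, the barrier in electronic energy above the separated molecules in the gas phase is 15.3 kcal/mol at B3LYP-D3(BJ)/def2-SVP, 20.6 kcal/mol at B3LYP-D3(BJ)/def2-TZVP, 18.1 kcal/mol at M06-2X/6-311+G(d,p), 20.0 kcal/mol at M06-2X/def2-TZVP, 18.6 kcal/mol at PBE0-D3(BJ)/def2-TZVP and 19.3 kcal/mol at ωB97M-V/def2-TZVP.

Now the two ends of the step, again in that order. The starting entry is a reaction energy of -20.7 kcal/mol at B3LYP-D3(BJ)/def2-SVP in the gas phase, in electronic energy, between the separate, relaxed molecules of the two sides. The change of basis set alone brings a reaction energy of -13.2 kcal/mol at B3LYP-D3(BJ)/def2-TZVP//B3LYP-D3(BJ)/def2-SVP in the gas phase, in electronic energy, between the separate, relaxed molecules of the two sides. The first of the pair with another functional brings a reaction energy of -26.3 kcal/mol at M06-2X/6-311+G(d,p)//B3LYP-D3(BJ)/def2-SVP in the gas phase, in electronic energy, between the separate, relaxed molecules of the two sides. The second of the pair brings a reaction energy of -24.8 kcal/mol at M06-2X/def2-TZVP//B3LYP-D3(BJ)/def2-SVP in the gas phase, in electronic energy, between the separate, relaxed molecules of the two sides. Of the two functionals that remain, one brings a reaction energy of -22.1 kcal/mol at PBE0-D3(BJ)/def2-TZVP//B3LYP-D3(BJ)/def2-SVP in the gas phase, in electronic energy, between the separate, relaxed molecules of the two sides. The other brings a reaction energy of -25.3 kcal/mol at ωB97M-V/def2-TZVP//B3LYP-D3(BJ)/def2-SVP in the gas phase, in electronic energy, between the separate, relaxed molecules of the two sides.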